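`COC[N:1]=[N+:7]=[N-:6].COC(=O)C[C:3](C)=[CH2:5]`

Does C3 of `COC(=O)C[C:3](C)=[CH2:5]`, the carbon with two substituents, bond to N1 of `COC[N:1]=[N+:7]=[N-:6]` or to N6?

The answer starts from the drawn structures. In the azide, N1 bears the methoxymethyl group, N7 stands in the middle with a formal positive charge, and N6 is the terminal atom with a formal negative charge. In the alkene, C3 carries a methyl group and a methylene arm that ends in the ester group, and C5 is the unsubstituted methylene end of the double bond.

The substituted carbon at substituted nitrogen path is `COC[N:1]=[N+:7]=[N-:6].COC(=O)C[C:3](C)=[CH2:5]>>COC[N:1]1[N:7]=[N:6][CH2:5][C@@:3]1(C)CC(=O)OC`: N1-C3 and N6-C5 form. The substituted carbon at terminal nitrogen path is `COC[N:1]=[N+:7]=[N-:6].COC(=O)C[C:3](C)=[CH2:5]>>COC[N:1]1[N:7]=[N:6][C@@:3](C)(CC(=O)OC)[CH2:5]1`: N1-C5 and N6-C3 form. On each path C3-C5 drops to a single bond, N1-N7 drops to a single bond, and a ring of five atoms closes, with N1, N7, N6, C3 and C5 as its members. The methoxymethyl group stays on N1 throughout, and the methyl group and the ester arm stay on C3. The two products differ in the neighbour of N1: C3 on one path, C5 on the other.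

Four questions are open. How far along is each transition state? How high is each barrier? How even is the making of the two new bonds at each transition state? What charges do C3 and C5 carry there?

Take the position on the path. Charges are IAO charges and bond orders are Wiberg bond orders in the IAO basis, at B3LYP-D3(BJ)/def2-SVP. In the calculation, the transition state is early in both paths. The two paths are about the same in the mean share of their change in bond order that the two forming bonds have made, the charge on N1 and the charge on N6, all at the transition state.

The heights come next. The setting, unless another is named: electronic energy, ωB97M-V/def2-TZVP//B3LYP-D3(BJ)/def2-SVP, the gas phase, with a barrier measured from the separated molecules. On this footing, the barrier in electronic energy above the separated molecules at ωB97M-V/def2-TZVP//B3LYP-D3(BJ)/def2-SVP in the gas phase on the substituted carbon at terminal nitrogen path, 20.0 kcal/mol, and that on the substituted carbon at substituted nitrogen path, 20.2 kcal/mol, are about the same. Put as a gap, the barrier in electronic energy above the separated molecules at ωB97M-V/def2-TZVP//B3LYP-D3(BJ)/def2-SVP in the gas phase of the substituted carbon at substituted nitrogen path and that of the substituted carbon at terminal nitrogen path lie 0.2 kcal/mol apart, which counts as about the same. Is there a verdict between the two paths? The substituted carbon at terminal nitrogen path and the substituted carbon at substituted nitrogen path lie too close to name a winner.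

And what of the two products? For these rings, the reaction energy in electronic energy between the separate, relaxed molecules of the two sides at ωB97M-V/def2-TZVP//B3LYP-D3(BJ)/def2-SVP in the gas phase on the substituted carbon at terminal nitrogen path, -34.8 kcal/mol, and that on the substituted carbon at substituted nitrogen path, -33.8 kcal/mol, are about the same.

What then sets the two transition states apart? Take the evenness of the bond making: the synchronicity at the transition state of the substituted carbon at terminal nitrogen path, 0.97, is larger than that at the transition state of the substituted carbon at substituted nitrogen path, 0.88. Now take the charges on the two alkene carbons. The calculation places a charge of 0.08 e on C3 at the transition state of the substituted carbon at substituted nitrogen path, with a charge of -0.31 e on C5. Across the fork, the optimised structure has a charge of 0.02 e on C3 at the transition state of the substituted carbon at terminal nitrogen path, with a charge of -0.25 e on C5.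

One comparison remains: the barrier in electronic energy above the separated molecules at B3LYP-D3(BJ)/def2-SVP in the gas phase on the substituted carbon at substituted nitrogen path, 13.0 kcal/mol, is higher than that on the substituted carbon at terminal nitrogen path, 11.4 kcal/mol.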